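In `C/[N:4]=[N+:7](/[O-:2])[CH2:1]C>>C/[N:4]=[N:7]/[O:2][CH2:1]C`, N7 bears an ethyl group, attached through its methylene carbon C1, and the oxygen O2; its neighbour N4 bears a methyl group. A carbon-oxygen bond forms and a carbon-nitrogen bond breaks: this step and the other members of its class, steps that start from one molecule, taken from a public data set and computed anew, share this pattern of bonds. Membership goes by the changing bonds and by which of them share an atom, not by what else the molecule bears; the largest member has 10 non-hydrogen atoms.

What is the starting molecule? It is an azoxy compound, with N4 and N7 joined by a double bond. N7 carries a formal positive charge and O2 a formal negative charge, and these two atoms share a single bond.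

Which bonds change, and between which atoms? C1 is bonded to N7 on the left of the arrow and to O2 on the right of it: C1-N7 breaks and C1-O2 forms. C1 is the atom shared by these two bonds, and its two partners, O2 and N7, are bonded to each other. At the saddle point C1, O2 and N7 form a ring of three atoms, and N4 lies outside it.

What is new in the product? O2 bears the ethyl group and stands between C1 and N7. N7 is now bonded to O2 and N4 alone, and both atoms are neutral as drawn.

One level throughout, B3LYP-D3(BJ)/def2-SVP, gas phase, geometries and harmonic frequencies included; in this class one molecule passes through the saddle point; each barrier is taken from the minimum at the reactant end of the path. The energy that vibrations keep at absolute zero, the zero-point energy, differs between starting point and saddle point: that difference is added to the electronic barrier. -3.2 kcal/mol: that is the correction of this step, whose barrier is 62.7 kcal/mol in electronic energy and 59.5 kcal/mol with zero-point energy. 137 of this class's steps give a median correction of -2.1 kcal/mol; their middle four fifths span -2.7 kcal/mol to -0.9 kcal/mol; the step told here lies under that range. For a further step of the class: its electronic barrier less 2.1 kcal/mol, margin 1.2 kcal/mol: enough in at least four of five counted steps. Here: 62.7 kcal/mol less 2.1 kcal/mol leaves 60.6 kcal/mol, against 59.5 kcal/mol computed: 1.1 kcal/mol apart, inside the margin; the margin is the longer of that range's two sides from the median, so a step beyond the end nearer the median can still lie inside it.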